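`Cc1ccc([N:6]=[N+:7]=[N-:5])cc1.C/[CH:2]=[CH:8]\[N+](=O)[O-]`

Two bonds have to be made in this step, N6-C2 and N5-C8, and C2-C8 and N6-N7 each drop to a single bond. Write the reaction down and keep it in front of you: `Cc1ccc([N:6]=[N+:7]=[N-:5])cc1.C/[CH:2]=[CH:8]\[N+](=O)[O-]>>Cc1ccc([N:6]2[N:7]=[N:5][C@H:8]([N+](=O)[O-])[C@@H:2]2C)cc1`.

Take the molecule on the left, `Cc1ccc([N:6]=[N+:7]=[N-:5])cc1`. Its three nitrogens form a chain: N6 carries the ring with the methyl group on it, N7 stands in the middle with a formal positive charge, and N5 is the terminal atom with a formal negative charge. Now the molecule on the right, `C/[CH:2]=[CH:8]\[N+](=O)[O-]`. C2 and C8 share the double bond; C2 carries a methyl group, C8 carries the nitro group, and each of the two has one hydrogen. Then read the right-hand side of the arrow, `Cc1ccc([N:6]2[N:7]=[N:5][C@H:8]([N+](=O)[O-])[C@@H:2]2C)cc1`. N6 is bonded to C2, N5 is bonded to C8, and N7 stands between N6 and N5. The methyl group stays on C2, the nitro group stays on C8, and the ring with its methyl group stays on N6. The molecule now holds a ring of five atoms, three nitrogens and two carbons.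

The step drawn here, read from left to right, is a 1,3-dipolar cycloaddition of an azide to an alkene.

Before you follow the path, you need two conventions. Unless something else is named, an energy here is an electronic energy at B3LYP-D3(BJ)/def2-SVP in the gas phase and a barrier is counted from the complex of the two partners. By bond order is meant the Wiberg bond order in the IAO basis, by charge the IAO charge.

Walk from the reactant end with your eye on N6 and C2, and on N5 and C8: at 23% of the stretch of the path in which the bonds change, the electronic energy at B3LYP-D3(BJ)/def2-SVP in the gas phase is 16.5 kcal/mol above the complex of the two partners, with N6-C2 at 2.31 Å (bond order 0.15), N5-C8 at 2.40 Å (0.12).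

Where does the transition state lie? 46% of the stretch of the path in which the bonds change lies before the transition state. How high does it stand? The calculation gives a 20.9 kcal/mol barrier in electronic energy above the complex of the two partners at B3LYP-D3(BJ)/def2-SVP in the gas phase. Next to that number stands a 23.9 kcal/mol barrier in electronic energy above the complex of the two partners at ωB97M-V/def2-TZVP//B3LYP-D3(BJ)/def2-SVP in the gas phase.

How far have the two forming bonds come at the transition state? At the transition state the two forming bonds stand, on average, at 37% of their change in bond order; under 40% counts as early and over 60% as late, so it is early; the per cent of the stretch measures something else, the place on the way. And which of N6-C2 and N5-C8 has come further there? At the transition state, N6-C2 and N5-C8 are about equally far along.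

Do N6-C2 and N5-C8 change together or one after the other? Along the path N6-C2 and N5-C8 change together. Take the new bonds singly: N6-C2 has made half of its change by 55% of the stretch of the path in which the bonds change, and N5-C8 has made half of its change by 57% of that stretch. As for its shape, the path runs in one stage.

Stay with N6 and C2, and with N5 and C8, and move on along the path: at 97% of the stretch of the path in which the bonds change, the electronic energy at B3LYP-D3(BJ)/def2-SVP in the gas phase is 6.9 kcal/mol below the complex of the two partners, with N6-C2 at 1.58 Å (bond order 0.88), N5-C8 at 1.56 Å (0.94).

From the point at 97% of that stretch the energy has 8.9 kcal/mol yet to fall to the minimum at the product end of the path. The step has a -15.8 kcal/mol reaction energy in electronic energy between the minima at the two ends of the path at B3LYP-D3(BJ)/def2-SVP in the gas phase.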